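`CC1(C2OCCO2)CC[C:2](=[O+:1][O-:6])CC1`

Which bonds have to be made and broken among C2, O1 and O6 in `CC1(C2OCCO2)CC[C:2](=[O+:1][O-:6])CC1>>CC1(C2OCCO2)CC[C:2]2(CC1)[O:1][O:6]2`?

The step drawn here, read from left to right, is a closure of a carbonyl oxide to a dioxirane.

The bond to make is C2-O6, a new bond between the ring carbon and the terminal oxygen. C2-O1 drops to a single bond, and the drawing shows no bond that breaks. On the left stands the carbonyl oxide: C2 carries a double bond to O1, O1 carries a positive formal charge and a single bond to O6, and O6 is the terminal oxygen with a negative formal charge. C2 is a member of a six-membered carbocycle, with a methylene group on either side of it. The ring carbon opposite C2 bears a methyl group and a five-membered ring of two oxygens and three carbons, attached through the carbon that lies between those two oxygens. On the right stands the dioxirane: C2, O1 and O6 make up a three-membered ring, and both formal charges are gone. C2 has four single bonds, two to the methylene groups and two to oxygen, and it is the spiro atom shared by the three-membered ring and the six-membered ring. O1 and O6 each carry two single bonds and nothing beyond them.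

By reaction energy is meant the difference between the reactant and the product, each at its lowest located minimum; the two levels differ in how the energy is computed, not in the structures: the geometries are those of B3LYP-D3(BJ)/def2-SVP; electronic energies in the gas phase are used throughout. From B3LYP-D3(BJ)/def2-SVP to B3LYP-D3(BJ)/def2-TZVP this step's reaction energy goes from -21.0 kcal/mol to -18.0 kcal/mol, a shift of +3.0 kcal/mol. In this class, with 32 steps counted, shifts run from +1.1 kcal/mol to +2.6 kcal/mol in eight cases of ten, with a median of +2.0 kcal/mol; this step, one of those counted, lies over that span. As to a further step of the class, add 2.0 kcal/mol to the value at B3LYP-D3(BJ)/def2-SVP, and the result estimates that step's reaction energy at B3LYP-D3(BJ)/def2-TZVP; 0.9 kcal/mol is the margin (how far that span reaches from its median); it is the shift's spread that the margin measures: how near either level comes to the true value is another matter. On this step: -21.0 kcal/mol plus 2.0 kcal/mol gives -19.0 kcal/mol, against -18.0 kcal/mol at B3LYP-D3(BJ)/def2-TZVP, a gap of 1.0 kcal/mol, outside the margin; the rule aside, 3.0 kcal/mol separates the value at B3LYP-D3(BJ)/def2-SVP from the value at B3LYP-D3(BJ)/def2-TZVP.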